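`CC(C)(C)[C@@H:5](C)[C:6](=O)[N:2]=[N+:3]=[N-:8]>>CC(C)(C)[C@@H:5](C)[N:2]=[C:6]=O.[N:3]#[N:8]`

`C[C@H:5](Cl)[C:6](=O)[N:2]=[N+:3]=[N-:8]>>C[C@H:5](Cl)[N:2]=[C:6]=O.[N:3]#[N:8]`

The two reactions drawn here belong to one class: read from left to right, each is a Curtius rearrangement.

The single change between the two structures: the tert-butyl member has a tert-butyl group on C5 where the chloro member has a chlorine atom. Everything else is shared. Each reactant is an acyl azide. C5 carries a methyl group and a hydrogen and is bonded to the carbonyl carbon C6; C6 carries the azide chain, with N2 attached to C6, then N3, then N8 at the open end. The bond changes are the same in both reactions: C5-N2 forms, C5-C6 breaks and N2-N3 breaks. C6-N2 rises to a double bond and N3-N8 to a triple bond. The varied group sits directly on C5, an atom where one bond forms and another breaks. Each reaction gives two products. One is an isocyanate, with C5 now bonded to N2 and with C6 still holding its oxygen; the tert-butyl group or the chlorine atom remains on C5 there. The other is dinitrogen, made up of N3 and N8.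

A barrier means, for both members, the height above the reactant at its lowest located minimum; at 1.0 kcal/mol or less a gap counts as too close to call; the level and the medium stay the same throughout: B3LYP-D3(BJ)/def2-SVP, in the gas phase; both kinds of energy are computed on one set of geometries, optimised at B3LYP-D3(BJ)/def2-SVP, with the harmonic frequencies from there; a free energy here means 298.15 K and an ideal gas at 1 atm for every molecule.

In electronic energy the barrier is 33.9 kcal/mol for the tert-butyl member and 36.2 kcal/mol for the chloro member: the two lie 2.3 kcal/mol apart, and the tert-butyl member has the lower barrier.

For the tert-butyl member the barrier in free energy is 30.5 kcal/mol, for the chloro member it is 32.6 kcal/mol: the two lie 2.1 kcal/mol apart, and the tert-butyl member has the lower barrier.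

Going from electronic energy to free energy, the barrier of the tert-butyl member moves by -3.4 kcal/mol, that of the chloro member by -3.6 kcal/mol; the gap between the two, counted as the chloro member's barrier less the tert-butyl member's, changes from +2.3 kcal/mol to +2.1 kcal/mol, by 0.2 kcal/mol.

Taking the counted pairs of the class together, 297 pairs of 203 reactions, the median size of a barrier's move is 3.7 kcal/mol, that of a gap's move 0.4 kcal/mol; 0.6 kcal/mol or less is the move of eight gaps in ten; 146 of the pairs have a gap that is called in electronic energy: in free energy the order is kept in 126 of these, turned round in none and too close to call in 20; the count takes in this pair too.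

As for a further pair of this class, what the gap is in electronic energy serves as the estimate in free energy, and eight of ten stay within 0.6 kcal/mol of that; against a gap's 0.4 kcal/mol, a barrier's own median move is 3.7 kcal/mol: twice as much or more; these numbers leave aside how near the harmonic treatment comes to the truth.

For this pair the gap's move is 0.2 kcal/mol: within the 0.6 kcal/mol that covers eight cases of ten; and the order stands: the lower barrier is the tert-butyl member's in electronic energy and in free energy.

How often such an estimate holds was counted on some computed cases of the class; for further cases it may hold less often.

Outside that comparison, on the same geometries, the more reliable ωB97M-V/def2-TZVP gives electronic barriers of 26.0 kcal/mol for the tert-butyl member and 27.8 kcal/mol for the chloro member.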